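Before any energy is quoted, what do the drawn structures themselves say? The diene `CC[C:6]1=[CH:5][CH:8]=[CH:9]C1` is a five-membered carbon ring. C6 bears an ethyl group and is joined to the ring methylene; C9, the other end of the diene, bears a hydrogen and is joined to that same methylene. C5 and C8 lie between them. The partner `O=C[C:7](Cl)=[CH2:1]` has a methylene end, C1, and a carbon C7 that carries both a chlorine atom and the aldehyde group.

In the product `CC[C@@:6]12C[C@@H:9]([CH:8]=[CH:5]1)[C@:7](Cl)(C=O)[CH2:1]2` two bonds are new. C6-C1 forms and C9-C7 forms. C6-C5 drops to a single bond, C8-C9 drops to a single bond, and C1-C7 drops to a single bond, while C5-C8 rises to a double bond. At the saddle point the reacting atoms form a ring of six atoms, in the exo arrangement, with the diene s-cis. The saddle point and the minima on both sides were optimised at B3LYP-D3(BJ)/def2-SVP; every other level named below is a single point on those structures.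

What has to be fixed before a barrier means anything? The convention does: what follows is electronic energy at B3LYP-D3(BJ)/def2-SVP in the gas phase wherever nothing else is named, with each barrier counted from the separated molecules.

How high is the barrier at the level that found the structures? The optimisation yields a barrier of 3.6 kcal/mol in electronic energy above the separated molecules at B3LYP-D3(BJ)/def2-SVP in the gas phase. What does a second level make of the same structures? Here the answer is a barrier of 14.3 kcal/mol in electronic energy above the separated molecules at B3LYP/6-31G(d)//B3LYP-D3(BJ)/def2-SVP in the gas phase. And a third level? It returns a barrier of 9.2 kcal/mol in electronic energy above the separated molecules at ωB97X-D/6-311+G(d,p)//B3LYP-D3(BJ)/def2-SVP in the gas phase.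

What separates the two sides of the reaction? In the geometry's own treatment there is a reaction energy in electronic energy between the separate, relaxed molecules of the two sides at B3LYP-D3(BJ)/def2-SVP in the gas phase that comes to -28.4 kcal/mol. The second level has a reaction energy in electronic energy between the separate, relaxed molecules of the two sides at B3LYP/6-31G(d)//B3LYP-D3(BJ)/def2-SVP in the gas phase that comes to -18.2 kcal/mol. The third has a reaction energy in electronic energy between the separate, relaxed molecules of the two sides at ωB97X-D/6-311+G(d,p)//B3LYP-D3(BJ)/def2-SVP in the gas phase that comes to -31.7 kcal/mol.

How large is each difference in the barrier, counted against the geometry's own level? For the second level, going from B3LYP-D3(BJ)/def2-SVP to B3LYP/6-31G(d)//B3LYP-D3(BJ)/def2-SVP, in electronic energy in the gas phase, raises the barrier, counted from the separated molecules, by 10.7 kcal/mol. For the third, going from B3LYP-D3(BJ)/def2-SVP to ωB97X-D/6-311+G(d,p)//B3LYP-D3(BJ)/def2-SVP, in electronic energy in the gas phase, raises the barrier, counted from the separated molecules, by 5.6 kcal/mol.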